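In `COC(=O)[C:6]1=[CH:1][C@:7](C)([C:2](C)=O)[CH:3]=[CH:8]1>>COC(=O)[C:6]1=[CH:8][CH:3]=[C:7](C)[C@H:1]1[C:2](C)=O`, the ring carbon C7 on the left carries a methyl group and an acetyl group, and C2 is the carbonyl carbon of that acetyl group. Its neighbour C1 bears one hydrogen and is double-bonded to C6, which holds the methyl ester. The other neighbour of C7 is C3, which bears one hydrogen and is double-bonded to C8. The ring has five carbons.

What must change between the two sides? C2-C7 breaks, and the new bond C2-C1 forms. C7-C3 rises to a double bond, and C6-C8 rises to a double bond. C1-C6 drops to a single bond, and C8-C3 drops to a single bond. As drawn, from left to right, this step is a [1,5]-sigmatropic shift of an acyl group around a cyclopentadiene ring.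

How high should the climb be, and where should it end? The forecaster reasoned that an acyl group would be an unusually good migrating group. The forecaster reasoned that the electron-poor carbonyl carbon could hold a partial bond to both ring carbons at once, with the carbonyl oxygen accepting density. It expected a barrier much lower than for an alkyl shift and somewhat below that of a hydrogen shift in unsubstituted cyclopentadiene. The forecaster argued that the ester on C6 should not raise the barrier. The forecaster reasoned that the product should have the more substituted diene and a less encumbered saturated carbon. The forecaster thought that the ester on C6 would stay conjugated with the new diene. It concluded that the shift should run downhill.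

To put a number on the climb, unless the sentence names something else, read every energy as electronic energy at ωB97M-V/def2-TZVP on geometries from B3LYP-D3(BJ)/def2-SVP in the gas phase and every barrier as measured from the reactant at its lowest located minimum. The calculation gives a 19.6 kcal/mol barrier above the reactant at its lowest located minimum, in electronic energy at ωB97M-V/def2-TZVP//B3LYP-D3(BJ)/def2-SVP in the gas phase. The blind forecast of 21.0 kcal/mol for the barrier in electronic energy above the reactant at its lowest located minimum at ωB97M-V/def2-TZVP//B3LYP-D3(BJ)/def2-SVP in the gas phase proved 1.4 kcal/mol too high, which counts as a hit.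

Does that number depend on the kind of energy? Next in the series stands an 18.8 kcal/mol barrier above the reactant at its lowest located minimum, in electronic energy with zero-point energy at ωB97M-V/def2-TZVP//B3LYP-D3(BJ)/def2-SVP in the gas phase. Enthalpy comes in with an 18.6 kcal/mol barrier above the reactant at its lowest located minimum, in enthalpy at ωB97M-V/def2-TZVP//B3LYP-D3(BJ)/def2-SVP in the gas phase. The free energy of activation is the difference in Gibbs free energy between the saddle point and the reactant, at a given temperature and standard state. The harmonic treatment gives a 19.5 kcal/mol barrier above the reactant at its lowest located minimum, in free energy (harmonic, 1 atm) at ωB97M-V/def2-TZVP//B3LYP-D3(BJ)/def2-SVP in the gas phase. The other standard state yields a 19.5 kcal/mol barrier above the reactant at its lowest located minimum, in free energy (harmonic, 1 M) at ωB97M-V/def2-TZVP//B3LYP-D3(BJ)/def2-SVP in the gas phase. Treating the low modes after Grimme gives a 19.1 kcal/mol barrier above the reactant at its lowest located minimum, in free energy (low modes after Grimme, 1 atm) at ωB97M-V/def2-TZVP//B3LYP-D3(BJ)/def2-SVP in the gas phase. Its counterpart at the other standard state is a 19.1 kcal/mol barrier above the reactant at its lowest located minimum, in free energy (low modes after Grimme, 1 M) at ωB97M-V/def2-TZVP//B3LYP-D3(BJ)/def2-SVP in the gas phase.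

What do other levels make of the same geometries? With the saddle point and the minima on both sides kept as optimised at B3LYP-D3(BJ)/def2-SVP, the barrier in electronic energy above the reactant at its lowest located minimum in the gas phase comes to 16.8 kcal/mol at B3LYP-D3(BJ)/def2-SVP, 16.9 kcal/mol at B3LYP-D3(BJ)/6-31G(d), 18.0 kcal/mol at M06-2X/6-311+G(d,p), 15.5 kcal/mol at PBE0-D3(BJ)/def2-SVP and 19.6 kcal/mol at ωB97M-V/def2-TZVP. Level by level, from B3LYP-D3(BJ)/def2-SVP to B3LYP-D3(BJ)/6-31G(d)//B3LYP-D3(BJ)/def2-SVP the barrier, counted from the reactant at its lowest located minimum, moves by 0.1 kcal/mol: the two values count as about the same; both barriers are in electronic energy in the gas phase. In the same comparison, from B3LYP-D3(BJ)/def2-SVP to M06-2X/6-311+G(d,p)//B3LYP-D3(BJ)/def2-SVP the barrier, counted from the reactant at its lowest located minimum, rises by 1.2 kcal/mol; both barriers are in electronic energy in the gas phase. And finally, from B3LYP-D3(BJ)/def2-SVP to PBE0-D3(BJ)/def2-SVP//B3LYP-D3(BJ)/def2-SVP the barrier, counted from the reactant at its lowest located minimum, falls by 1.3 kcal/mol; both barriers are in electronic energy in the gas phase.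

Where does the step lead? The path ends with a reaction energy of -5.1 kcal/mol between the minima at the two ends of the path, in electronic energy at ωB97M-V/def2-TZVP//B3LYP-D3(BJ)/def2-SVP in the gas phase. The two species have a reaction energy of -5.1 kcal/mol between the reactant and the product, each at its lowest located minimum, in electronic energy at ωB97M-V/def2-TZVP//B3LYP-D3(BJ)/def2-SVP in the gas phase. The geometry's own level gives a reaction energy of -6.8 kcal/mol between the minima at the two ends of the path, in electronic energy at B3LYP-D3(BJ)/def2-SVP in the gas phase. The blind forecast of -4.0 kcal/mol for the reaction energy in electronic energy between the reactant and the product, each at its lowest located minimum at ωB97M-V/def2-TZVP//B3LYP-D3(BJ)/def2-SVP in the gas phase proved 1.1 kcal/mol too high, which counts as a hit.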